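Start with the two partners as drawn. In `CC[C:3]#[N+:4][CH2-:8]` an ethyl group sits on C3, N4 stands next to it with the formal plus charge, and C8 is a methylene end with the formal minus charge. In `C[C:7](C)=[CH:6]C(F)F` C7 carries two methyl groups, while C6 carries one hydrogen and the difluoromethyl group. The product is `CC[C:3]1=[N:4][CH2:8][C:7](C)(C)[C@H:6]1C(F)F`: C3-C6 and C8-C7 are the new bonds, C3-N4 drops from a triple to a double bond, and C6-C7 drops to a single bond. The ethyl group stays on C3, and the two methyl groups stay on C7. The step drawn here, read from left to right, is a 1,3-dipolar cycloaddition of a nitrile ylide to an alkene.

As someone who makes molecules, I hear "the barrier" and want to know which barrier. How high is the climb to the saddle point? Does the number move when the bare electronic energy gives way to other kinds of energy? And where does the count start?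

Before any number, the ground rules: unless the sentence names something else, read every energy as electronic energy at ωB97M-V/def2-TZVP on geometries from B3LYP-D3(BJ)/def2-SVP in the gas phase and every barrier as measured from the separated molecules. On those terms the step costs a 4.8 kcal/mol barrier at ωB97M-V/def2-TZVP//B3LYP-D3(BJ)/def2-SVP in the gas phase, in electronic energy, above the separated molecules.

Now take the kinds of energy one at a time. The first correction brings a 5.8 kcal/mol barrier at ωB97M-V/def2-TZVP//B3LYP-D3(BJ)/def2-SVP in the gas phase, in electronic energy with zero-point energy, above the separated molecules. The next rung is a 5.3 kcal/mol barrier at ωB97M-V/def2-TZVP//B3LYP-D3(BJ)/def2-SVP in the gas phase, in enthalpy, above the separated molecules. Then comes an 18.6 kcal/mol barrier at ωB97M-V/def2-TZVP//B3LYP-D3(BJ)/def2-SVP in the gas phase, in free energy (harmonic, 1 atm), above the separated molecules.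

The soft vibrations get a treatment of their own. The treatment of low modes after Grimme gives each vibration an entropy between that of a harmonic oscillator and that of a free rotor, the softer the vibration the closer to the rotor, while zero-point energy and enthalpy stay harmonic. Switching to it gives a 19.3 kcal/mol barrier at ωB97M-V/def2-TZVP//B3LYP-D3(BJ)/def2-SVP in the gas phase, in free energy (low modes after Grimme, 1 atm), above the separated molecules. The standard state is the remaining choice, and here it brings a 17.4 kcal/mol barrier at ωB97M-V/def2-TZVP//B3LYP-D3(BJ)/def2-SVP in the gas phase, in free energy (low modes after Grimme, 1 M), above the separated molecules. Its harmonic partner is a 16.7 kcal/mol barrier at ωB97M-V/def2-TZVP//B3LYP-D3(BJ)/def2-SVP in the gas phase, in free energy (harmonic, 1 M), above the separated molecules.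

Every number so far starts from the separated molecules. The two partners also form a complex, and that complex is a second place to start the count. From there the climb comes out as a 10.6 kcal/mol barrier at ωB97M-V/def2-TZVP//B3LYP-D3(BJ)/def2-SVP in the gas phase, in electronic energy, above the complex of the two partners. The same start gives a 12.5 kcal/mol barrier at ωB97M-V/def2-TZVP//B3LYP-D3(BJ)/def2-SVP in the gas phase, in free energy (low modes after Grimme, 1 M), above the complex of the two partners. Counted from the complex of the two partners the barrier in electronic energy at B3LYP-D3(BJ)/def2-SVP in the gas phase is 8.4 kcal/mol higher than counted from the separated molecules. One caution: in a basis of this size each partner borrows the other's basis functions once the two are close, which lowers the complex and the transition state by a few kcal/mol against the separated molecules (basis-set superposition).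

Where does the step lead? The path shows a -63.8 kcal/mol reaction energy at B3LYP-D3(BJ)/def2-SVP in the gas phase, in electronic energy, between the minima at the two ends of the path. It also shows a -72.5 kcal/mol reaction energy at ωB97M-V/def2-TZVP//B3LYP-D3(BJ)/def2-SVP in the gas phase, in electronic energy, between the minima at the two ends of the path.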